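At the reactant end of the path, two partners stand with no bond between them: `C[N-:9][N+:1]#[C:5]c1ccc(F)cc1` and `N#C/[CH:4]=[CH:7]/C#N`. The step drawn here, read from left to right, is a 1,3-dipolar cycloaddition of a nitrile imine to an alkene. In the nitrile imine, N9 carries a methyl group and a formal negative charge. It is bonded to N1, which carries a formal positive charge and is triply bonded to C5, and C5 bears a fluorophenyl ring. In the alkene, C4 and C7 are joined by a double bond, each of them carries one cyano group and one hydrogen, and the two cyano groups are drawn trans across that bond.

The structure on the right, `C[N:9]1[N:1]=[C:5](c2ccc(F)cc2)[C@@H:4](C#N)[C@@H:7]1C#N`, is a five-membered ring made of N9, N1, C5, C4 and C7. The methyl group stays on N9, the fluorophenyl ring stays on C5, and each cyano group stays on its carbon. Reading the two drawings against each other, two bonds form, C5-C4 and N9-C7, so both ends of the nitrile imine become attached to the alkene. C4-C7 drops to a single bond, and C5-N1 is drawn as a triple bond on the left and as a double bond in the ring.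

Three questions are open. Where along the path does the transition state lie? How high is the barrier? Do C5-C4 and N9-C7 change together or one after the other?

Following the path takes two conventions. The charges are IAO charges and the bond orders are of Wiberg's kind, in the IAO basis. Barriers are counted from the complex of the two partners; unless something else is named they are given in electronic energy, in the gas phase, at B3LYP-D3(BJ)/def2-SVP. What there is to look at in the molecule are the two contacts between the partners, each with its distance and its bond order. Along the computed path, at 26% of the stretch of the path in which the bonds change the electronic energy at B3LYP-D3(BJ)/def2-SVP in the gas phase is 3.1 kcal/mol above the complex of the two partners, with C5-C4 at 2.36 Å (bond order 0.22), N9-C7 at 2.42 Å (0.19).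

The next place to look is the saddle point itself. The transition state comes at 31% of the stretch of the path in which the bonds change. In the optimised structure there, the reacting atoms form a ring of five atoms. Judged by how far the bond changes have come, the transition state is early. For its height, the calculation finds a barrier in electronic energy above the complex of the two partners at B3LYP-D3(BJ)/def2-SVP in the gas phase that comes to 3.2 kcal/mol. A second evaluation on the same geometry gives a barrier in electronic energy above the complex of the two partners at ωB97M-V/def2-TZVP//B3LYP-D3(BJ)/def2-SVP in the gas phase that comes to 4.1 kcal/mol.

Now the order of the two new bonds. C5-C4 reaches half of its change at 49% of the stretch of the path in which the bonds change, and N9-C7 reaches half of its change at 58% of that stretch. Along the path the bonds change in one stage.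

The same two contacts are the ones to read again, near the close of that stretch. In the calculation, at 99% of the stretch of the path in which the bonds change the electronic energy at B3LYP-D3(BJ)/def2-SVP in the gas phase is 38.5 kcal/mol below the complex of the two partners, with C5-C4 at 1.59 Å (bond order 0.92), N9-C7 at 1.60 Å (0.89). At 99% of that stretch the path is not yet at its end: the energy there lies 10.8 kcal/mol above the minimum at the product end of the path. The calculation assigns the whole step a -49.3 kcal/mol reaction energy in electronic energy between the minima at the two ends of the path at B3LYP-D3(BJ)/def2-SVP in the gas phase. For steps much like this one the more reliable ωB97M-V/def2-TZVP puts the reaction energy about 9 kcal/mol lower than B3LYP-D3(BJ)/def2-SVP does, which would make it about -58 kcal/mol for this step.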